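The forecaster saw `C[C-:9](C)/[NH+:5]=[CH:2]\[N:4](C)[CH3:8]>>C[C:9](C)([NH:5]/[CH:2]=[N:4]/C)[CH3:8]`, and it thought of a single methyl transfer inside one molecule. On the left, C9 carries the formal negative charge and two methyl groups. Its neighbour N5 carries the formal positive charge and a hydrogen, and is double-bonded to C2. N4 bears two methyl groups, and one of them is C8. On the right, C8 is bonded to C9, so C9 has become the centre of a tert-butyl group. C9-C8 forms, C8-N4 breaks, N5-C2 drops to a single bond, and C2-N4 rises to a double bond. N5 keeps its hydrogen, and the product has no formal charges.

The forecaster pictured C9 as the nucleophile and N4 as the leaving group, with the methyl passing from one to the other. It reasoned that a negative carbon beside a cationic nitrogen was poorly stabilised. It expected a strong pull toward the neutral product from the new carbon-carbon bond. The forecaster concluded that the transition state should be early. It then turned to the geometry. The forecaster pictured C9, N5, C2, N4 and C8 in a cyclic arrangement. It argued that C9, C8 and N4 could not lie in the straight line that a clean backside displacement at a methyl would prefer. It expected the bent transfer to keep the barrier up despite the large driving force. The forecaster judged that the pull and the awkward geometry would balance out at a definite barrier height. It expected C8-N4 to be stretched only moderately at the transition state, and it expected C9-C8 to be still long there.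

That is as far as the drawing goes, and the calculation takes over here. Unless something else is named, an energy here is an electronic energy at ωB97M-V/def2-TZVP on geometries from B3LYP-D3(BJ)/def2-SVP in the gas phase, and a barrier is counted from the minimum at the reactant end of the path. The step as a whole comes with a reaction energy in electronic energy between the minima at the two ends of the path at ωB97M-V/def2-TZVP//B3LYP-D3(BJ)/def2-SVP in the gas phase that comes to -56.7 kcal/mol. The way up to the saddle point costs a 37.3 kcal/mol barrier in electronic energy above the minimum at the reactant end of the path at ωB97M-V/def2-TZVP//B3LYP-D3(BJ)/def2-SVP in the gas phase. The blind forecast of 27.0 kcal/mol for the barrier in electronic energy above the minimum at the reactant end of the path at ωB97M-V/def2-TZVP//B3LYP-D3(BJ)/def2-SVP in the gas phase was 10.3 kcal/mol too low.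

Next comes the geometry, starting with the bond that breaks. The reactant has C8-N4 measuring 1.46 Å at the reactant end of the path, and the saddle point has C8-N4 measuring 2.00 Å at the transition state. The forecast of 1.95 Å for C8-N4 was 0.05 Å too short, which counts as a hit. On the other side of the methyl, the saddle point has C9-C8 measuring 2.49 Å, and the finished bond shows C9-C8 measuring 1.54 Å at the product end of the path. The blind forecast of 2.45 Å for C9-C8 at the transition state was 0.04 Å too short, which counts as a hit.

The motion that carries the methyl across appears as a single imaginary frequency of 515i cm-1. In that motion, C9-C8 makes up 27% of the stretching of the two forming and breaking bonds in the imaginary mode, and C8-N4 makes up 73% of the stretching of the two forming and breaking bonds in the imaginary mode.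

Then the electrons, which a chemist reads through two numbers. Here the charges are IAO charges and the bond orders are of Wiberg's kind, in the IAO basis, at B3LYP-D3(BJ)/def2-SVP. The methyl carbon goes from -0.27 e on C8 at the reactant end of the path to -0.39 e on C8 at the transition state. C9 goes from -0.01 e on C9 at the reactant end of the path to 0.02 e on C9 at the transition state, and N4 goes from -0.22 e on N4 at the reactant end of the path to -0.24 e on N4 at the transition state.

The two bonds on the methyl show a bond order of 0.37 for C9-C8 and a bond order of 0.52 for C8-N4. Two other bonds stand at a bond order of 1.19 for C9-N5 and a bond order of 1.44 for C2-N4. In terms of progress, C9-C8 has made 36% of its change in bond order, and C8-N4 has made 49% of its change in bond order. The two forming and breaking bonds have made 42% of their change in bond order on average, with a synchronicity of 0.85 at the transition state. Along the path the bonds change in one stage.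

Where does the saddle point sit between the two ends? The blind forecast that the transition state would be early does not hold: the transition state is central.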